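At the reactant end of the path, before any bond has started to change, there is one neutral molecule, and the step as drawn is `CN(C)C(=O)[C:3]1=[C:8](Cl)[CH2:9][N:5]=[N:2][CH2:7]1>>CN(C)C(=O)[C:3]([C:8](Cl)=[CH2:9])=[CH2:7].[N:5]#[N:2]`. As drawn, from left to right, this step is a retro-Diels-Alder loss of dinitrogen from a 3,6-dihydropyridazine to a diene.

Take the ring on the left atom by atom. It is a six-membered ring of C3, C8, C9, N5, N2 and C7, closed by the bond from C7 back to C3. It holds two double bonds, one between C3 and C8 and one between N5 and N2. C9 and C7 are methylene carbons, and each of them joins the carbon part of the ring to one nitrogen: C9 to N5, C7 to N2. The two nitrogens carry no substituent.

The groups sit on the two alkene carbons. C8 bears a chlorine atom, and C3 bears the dimethylamide group, attached through its carbonyl carbon. The two methylene carbons therefore have different neighbours: C9 stands next to the chlorine-bearing carbon, C7 next to the carbon that bears the dimethylamide group.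

Two bonds break in this step, C9-N5 and C7-N2, and the reactant's ring opens at both. No bond forms between atoms that were unbonded at the start. The other four ring bonds stay in place and change their order. C9-C8 rises to a double bond. C3-C7 rises to a double bond. N2-N5 rises to a triple bond. C8-C3 drops to a single bond. Every one of the six ring bonds thus has a part in the step: two are lost and four change order.

On the right stand two molecules. The six ring atoms have parted into a chain of four carbons and a pair of nitrogens. The chain is a diene with C9 and C7 as its methylene ends and with C8 and C3 as its inner carbons, linked by the single bond C8-C3. Each methylene end keeps its two hydrogens. The pair N2 and N5 leaves as dinitrogen, each nitrogen bonded to the other alone. The chlorine atom stays on C8 and the dimethylamide group stays on C3, as drawn on both sides of the arrow.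

How far a bond has come means the share that it has made of its change in Wiberg bond order between the path's two ends; energies are electronic, at B3LYP-D3(BJ)/def2-SVP, in the gas phase, counted from the minimum at the reactant end of the path. The barrier comes to 11.3 kcal/mol, the reaction energy to -30.1 kcal/mol. The saddle point has C9-N5 at 1.85 Å (bond order 0.57) and C7-N2 at 1.83 Å (bond order 0.59). The 274 steps of its class, computed alike, have a median of 38% for how far the two breaking bonds have come at the saddle point, and eight of ten lie between 35% and 41%; here it is 40% on the mean: this step lies at the upper edge of that span, within a point of its end. These steps split at their median reaction energy, -31.5 kcal/mol: the more downhill half has its saddle points at a median of 38%, the other half at 39%: within a point of each other: in this class the two halves do not part; this step is of the less downhill half. Beside two other classes computed alike, from the most downhill on, each with its median reaction energy and the median of how far the bonds have come at its saddle points: this step's own class, 274 steps: -31.5 kcal/mol, 38%; 120 steps of the kind a propargyl Claisen-type [3,3]-sigmatropic rearrangement to an allene: -24.9 kcal/mol, 38%; 409 steps of the kind a retro-hetero-Diels-Alder loss of carbon dioxide from a 3,6-dihydro-2-pyranone to a diene: -0.4 kcal/mol, 53%. Within 3 points of the median of this step's class: there lie eight of ten or more of its steps, and so much a next step of the class has to allow for. This step's reaction energy is better taken from ωB97M-V/def2-TZVP, which on the same geometries gives -35.1 kcal/mol. At ωB97M-V/def2-TZVP the median reaction energy for this step's class would be about -36 kcal/mol in place of -31.5 kcal/mol.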